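Look at what sits on the reacting atoms of `C=C/[CH:6]=[N+:1](/C)[O-:7]` and `C[C:5]#[C:4]c1ccccn1`. In the nitrone, C6 carries a vinyl group and a hydrogen, and N1 carries a methyl group and O7. In the alkyne, C5 carries a methyl group and C4 a pyridyl ring. Now join them: `C=C/[CH:6]=[N+:1](/C)[O-:7].C[C:5]#[C:4]c1ccccn1>>C=C[C@H:6]1[N:1](C)[O:7][C:4](c2ccccn2)=[C:5]1C`. C6-C5 forms, O7-C4 forms, C4-C5 drops to a double bond, and C6-N1 drops to a single bond. In the product, N1, O7, C4, C5 and C6 make up a ring of five atoms. The step drawn here, read from left to right, is a 1,3-dipolar cycloaddition of a nitrone to an alkyne.

How high a climb would you forecast from the structures alone? The forecaster reasoned that the alkyne would have to bend at both ends. It thought the pyridyl group would lower the alkyne's empty orbital and ease the attack. The forecaster judged that the vinyl group would stabilise the nitrone and raise the barrier slightly. And the energy of the whole step? The forecaster expected a strongly exothermic reaction because two pi bonds would become two sigma bonds. It reasoned that the weak nitrogen-oxygen bond left in the ring would hold that release back.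

Now let the calculation speak. Unless the sentence names something else, read every energy as electronic energy at ωB97M-V/def2-TZVP on geometries from B3LYP-D3(BJ)/def2-SVP in the gas phase and every barrier as measured from the separated molecules. For the bare electronic energy, you get a 14.9 kcal/mol barrier at ωB97M-V/def2-TZVP//B3LYP-D3(BJ)/def2-SVP in the gas phase, in electronic energy, above the separated molecules. The blind forecast of 17.0 kcal/mol for the barrier in electronic energy above the separated molecules at ωB97M-V/def2-TZVP//B3LYP-D3(BJ)/def2-SVP in the gas phase turned out 2.1 kcal/mol too high.

Next comes zero-point energy, with a 16.0 kcal/mol barrier at ωB97M-V/def2-TZVP//B3LYP-D3(BJ)/def2-SVP in the gas phase, in electronic energy with zero-point energy, above the separated molecules. And enthalpy? There you find a 15.4 kcal/mol barrier at ωB97M-V/def2-TZVP//B3LYP-D3(BJ)/def2-SVP in the gas phase, in enthalpy, above the separated molecules.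

The free energy of activation is the difference in Gibbs free energy between the transition state and the separated reactants in their standard state, the quantity that enters the rate constant. Here the calculation reaches a 30.2 kcal/mol barrier at ωB97M-V/def2-TZVP//B3LYP-D3(BJ)/def2-SVP in the gas phase, in free energy (harmonic, 1 atm), above the separated molecules. What about the low modes? Treat them differently and you have a 30.3 kcal/mol barrier at ωB97M-V/def2-TZVP//B3LYP-D3(BJ)/def2-SVP in the gas phase, in free energy (low modes after Grimme, 1 atm), above the separated molecules. And the standard state? Switch it and the harmonic treatment yields a 28.3 kcal/mol barrier at ωB97M-V/def2-TZVP//B3LYP-D3(BJ)/def2-SVP in the gas phase, in free energy (harmonic, 1 M), above the separated molecules. Its counterpart for the treated low modes is a 28.5 kcal/mol barrier at ωB97M-V/def2-TZVP//B3LYP-D3(BJ)/def2-SVP in the gas phase, in free energy (low modes after Grimme, 1 M), above the separated molecules.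

Where does the step lead? The path has a reaction energy of -39.8 kcal/mol at ωB97M-V/def2-TZVP//B3LYP-D3(BJ)/def2-SVP in the gas phase, in electronic energy, between the minima at the two ends of the path. The geometry method gives a reaction energy of -34.6 kcal/mol at B3LYP-D3(BJ)/def2-SVP in the gas phase, in electronic energy, between the minima at the two ends of the path. The step also shows a reaction energy of -46.4 kcal/mol at ωB97M-V/def2-TZVP//B3LYP-D3(BJ)/def2-SVP in the gas phase, in electronic energy, between the separate, relaxed molecules of the two sides. The blind forecast of -30.0 kcal/mol for the reaction energy in electronic energy between the separate, relaxed molecules of the two sides at ωB97M-V/def2-TZVP//B3LYP-D3(BJ)/def2-SVP in the gas phase turned out 16.4 kcal/mol too high.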